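The starting structure, `C[C@@:9]1(C(F)(F)F)[CH2:2][O:7][C:6]1=O`, is a four-membered ring, a cyclic ester.

Which groups stand at the reacting atoms? C9 carries a methyl group and a trifluoromethyl group, and it is bonded to C2 and to C6. C2 is a methylene group that links C9 to the ring oxygen O7. O7 is bonded in turn to C6, the carbonyl carbon, which is bonded back to C9 and holds the second oxygen outside the ring. All four ring bonds change on either path, and the two groups on C9 stay attached to it in both sets of products.

Which bonds go? The ring can come apart across either pair of opposite bonds. One path is the loss of carbon dioxide, `C[C@@:9]1(C(F)(F)F)[CH2:2][O:7][C:6]1=O>>C[C:9](C(F)(F)F)=[CH2:2].O=[C:6]=[O:7]`. Here C9-C6 and C2-O7 break, while C9-C2 rises to a double bond and O7-C6 rises to a double bond. The alkene `C=C(C)C(F)(F)F` leaves beside carbon dioxide, `O=[C:6]=[O:7]`, and C6 departs with both of its oxygens.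

The other path is the loss of a ketene, `C[C@@:9]1(C(F)(F)F)[CH2:2][O:7][C:6]1=O>>C[C:9](C(F)(F)F)=[C:6]=O.[CH2:2]=[O:7]`. Here the opposite pair goes: C9-C2 and O7-C6 break, while C9-C6 rises to a double bond and C2-O7 rises to a double bond. The products are the ketene `C[C:9](=[C:6]=O)C(F)(F)F`, in which C6 stays with C9, and formaldehyde, `C=O`.

Which path should have the lower barrier? The forecaster reasoned that carbon dioxide and an ordinary alkene would be a very stable pair of products. The forecaster judged that a ketene and formaldehyde would be two high-energy fragments with lower combined stability. The forecaster reasoned that this advantage of the products would already be felt at the transition state. The forecaster thought that the groups on C9 would modulate this without reversing it. The forecaster expected that the carbon dioxide path would have the lower barrier, and it guessed a size for the gap between the two barriers.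

Unless something else is named, an energy here is an electronic energy at ωB97M-V/def2-TZVP on geometries from B3LYP-D3(BJ)/def2-SVP in the gas phase, and a barrier is counted from the reactant at its lowest located minimum. The blind forecast that the loss of carbon dioxide path would have the lower barrier holds: the barrier in electronic energy above the reactant at its lowest located minimum at ωB97M-V/def2-TZVP//B3LYP-D3(BJ)/def2-SVP in the gas phase on the loss of a ketene path, 65.1 kcal/mol, is higher than that on the loss of carbon dioxide path, 44.1 kcal/mol. As for the size of the gap, the blind forecast of 12.0 kcal/mol for the gap by which the loss of carbon dioxide path would lie below the other, both barriers taken in electronic energy above the reactant at its lowest located minimum at ωB97M-V/def2-TZVP//B3LYP-D3(BJ)/def2-SVP in the gas phase, came out 9.0 kcal/mol too small.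

How far have the ring bonds moved at each saddle point? Bond orders are Wiberg bond orders in the IAO basis, at B3LYP-D3(BJ)/def2-SVP.

On the loss of carbon dioxide path, the bonds that break are C9-C6 and C2-O7. The optimised structure has lengths of 1.89 Å for C9-C6 and 2.02 Å for C2-O7 at the transition state of the loss of carbon dioxide path. On average the two breaking bonds stand at 59% of their change in bond order. At the transition state of the loss of carbon dioxide path, C2-O7 is further along than C9-C6.

On the loss of a ketene path, the bonds that break are C9-C2 and O7-C6. Its saddle point has lengths of 2.19 Å for C9-C2 and 1.92 Å for O7-C6 at the transition state of the loss of a ketene path. On average the two breaking bonds stand at 67% of their change in bond order. At the transition state of the loss of a ketene path, O7-C6 and C9-C2 are about equally far along.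

How far apart do the two paths stand in barrier? The barrier in electronic energy above the reactant at its lowest located minimum at ωB97M-V/def2-TZVP//B3LYP-D3(BJ)/def2-SVP in the gas phase of the loss of carbon dioxide path lies 21.0 kcal/mol below that of the loss of a ketene path. The loss of carbon dioxide path is favoured over the loss of a ketene path, of the paths computed.

In what do the two transition states differ? Their place along the path comes up next. The transition state of the loss of carbon dioxide path is central, while the transition state of the loss of a ketene path is late.

How much bond change has happened at each of them? The mean share of their change in bond order that the two breaking bonds have made at the transition state of the loss of carbon dioxide path, 59%, is smaller than that at the transition state of the loss of a ketene path, 67%.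

How evenly do the two breaking bonds move on each path? The synchronicity at the transition state of the loss of carbon dioxide path, 0.86, is smaller than that at the transition state of the loss of a ketene path, 0.97.

Now the reaction energies, taken between the separated products and the ring. The reaction energy in electronic energy between the separate, relaxed molecules of the two sides at ωB97M-V/def2-TZVP//B3LYP-D3(BJ)/def2-SVP in the gas phase on the loss of a ketene path, 38.3 kcal/mol, is higher than that on the loss of carbon dioxide path, -12.4 kcal/mol.

One question remains, the barriers at the level of the geometries. The barrier in electronic energy above the reactant at its lowest located minimum at B3LYP-D3(BJ)/def2-SVP in the gas phase on the loss of a ketene path, 61.5 kcal/mol, is higher than that on the loss of carbon dioxide path, 40.2 kcal/mol.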